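`FC(F)(F)[C:2]([CH:9]=[CH2:8])=[O:1].CCO[CH:3]=[CH2:4]`

The bonds that have to be made are C8-C3 and O1-C4, and the reaction as drawn is `FC(F)(F)[C:2]([CH:9]=[CH2:8])=[O:1].CCO[CH:3]=[CH2:4]>>CCO[C@H:3]1[CH2:8][CH:9]=[C:2](C(F)(F)F)[O:1][CH2:4]1`. As drawn, from left to right, this step is a hetero-Diels-Alder reaction of a heterodiene with an alkene. The heterodiene is a vinyl ketone, `[CH2:8]=[CH:9][C:2](=[O:1])C(F)(F)F`: its chain runs O1, C2, C9, C8, with O1 double-bonded to C2 and C9 double-bonded to C8, a methylene end. C2 carries a trifluoromethyl group, and C9 bears one hydrogen. The alkene is ethyl vinyl ether, `[CH2:4]=[CH:3]OCC`: C3 carries the ethoxy group and one hydrogen, and C4 is a methylene end. C2-O1 drops to a single bond, C8-C9 drops to a single bond, C3-C4 drops to a single bond, and C9-C2 rises to a double bond. The transition state of this step is endo, and its reacting atoms form a ring of six atoms. The product, `CCO[C@H:3]1[CH2:8][CH:9]=[C:2](C(F)(F)F)[O:1][CH2:4]1`, is new in its six-membered ring with O1 as the one ring oxygen: the ethoxy group stands on ring carbon C3, and the trifluoromethyl group on ring carbon C2. The two barriers told here count from the separated molecules; in this class two molecules meet at the saddle point; all at B3LYP-D3(BJ)/def2-SVP in the gas phase, the geometries and harmonic frequencies too. The energy that vibrations keep at absolute zero, the zero-point energy, differs between starting point and saddle point: that difference is added to the electronic barrier. This step's barrier goes from 18.2 kcal/mol in electronic energy to 19.8 kcal/mol with zero-point energy: by +1.6 kcal/mol. The class is counted over 153 steps: their median correction is +1.7 kcal/mol, and four in five of them fall between +1.4 kcal/mol and +2.0 kcal/mol; the step told here lies inside that range. With only the electronic barrier of a further step in hand: add 1.7 kcal/mol, keep 0.3 kcal/mol as margin; at least four of five counted steps lay inside. Here: 19.9 kcal/mol by the sum, 19.8 kcal/mol by the calculation: 0.1 kcal/mol apart, inside the margin. B3LYP-D3(BJ)/def2-SVP puts this step's electronic barrier too low: on the same geometries ωB97M-V/def2-TZVP gives 25.8 kcal/mol.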